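`COC(=O)[CH:3]=[N+:2]=[N-:7].CC(=O)OCC[C:5]#[CH:8]`

I need two new bonds, C3-C5 and N7-C8, in `COC(=O)[CH:3]=[N+:2]=[N-:7].CC(=O)OCC[C:5]#[CH:8]>>COC(=O)[C@H:3]1[N:2]=[N:7][CH:8]=[C:5]1CCOC(C)=O`. No bond has to break. C3-N2 drops to a single bond. C5-C8 is drawn triple on the left and double on the right. C3 joins C5 and N7 joins C8, so a five-membered ring closes through C3, N2, N7, C8 and C5. The methyl ester stays on C3, and the chain with the acetate ester stays on C5. As drawn, from left to right, this step is a 1,3-dipolar cycloaddition of a diazo compound to an alkyne.

Now the saddle point. It and the minima on both sides were optimised at B3LYP-D3(BJ)/def2-SVP in the gas phase. Every other level is a single point on those geometries. At the saddle point the reacting atoms form a ring of five atoms, and the carbonyl group of the methyl ester is s-trans to the reacting C3-N2 double bond. I have three questions. How high is the barrier at the level of the geometry? What does each other level give for this one saddle point? How far does each stand from the opening number?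

Unless something else is named, barriers are counted from the separated molecules and given in electronic energy, in the gas phase, at B3LYP-D3(BJ)/def2-SVP. I start at home, where the calculation gives a 13.6 kcal/mol barrier in electronic energy above the separated molecules at B3LYP-D3(BJ)/def2-SVP in the gas phase. Next I change the basis set alone. That single point yields a 12.4 kcal/mol barrier in electronic energy above the separated molecules at B3LYP-D3(BJ)/6-31G(d)//B3LYP-D3(BJ)/def2-SVP in the gas phase. Now I change both the functional and the basis set. This single point comes out as a 17.3 kcal/mol barrier in electronic energy above the separated molecules at PBE0-D3(BJ)/def2-TZVP//B3LYP-D3(BJ)/def2-SVP in the gas phase. A third functional remains, with two basis sets in turn. Its opening entry is a 19.4 kcal/mol barrier in electronic energy above the separated molecules at M06-2X/6-311+G(d,p)//B3LYP-D3(BJ)/def2-SVP in the gas phase. Its second entry is a 21.9 kcal/mol barrier in electronic energy above the separated molecules at M06-2X/def2-TZVP//B3LYP-D3(BJ)/def2-SVP in the gas phase.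

Now I look at the whole change from the two molecules to the ring, in the same order. I begin with a -49.3 kcal/mol reaction energy in electronic energy between the separate, relaxed molecules of the two sides at B3LYP-D3(BJ)/def2-SVP in the gas phase. The changed basis set brings a -52.6 kcal/mol reaction energy in electronic energy between the separate, relaxed molecules of the two sides at B3LYP-D3(BJ)/6-31G(d)//B3LYP-D3(BJ)/def2-SVP in the gas phase. The second functional brings a -50.9 kcal/mol reaction energy in electronic energy between the separate, relaxed molecules of the two sides at PBE0-D3(BJ)/def2-TZVP//B3LYP-D3(BJ)/def2-SVP in the gas phase. The third functional brings a -46.7 kcal/mol reaction energy in electronic energy between the separate, relaxed molecules of the two sides at M06-2X/6-311+G(d,p)//B3LYP-D3(BJ)/def2-SVP in the gas phase. Its other basis set brings a -43.4 kcal/mol reaction energy in electronic energy between the separate, relaxed molecules of the two sides at M06-2X/def2-TZVP//B3LYP-D3(BJ)/def2-SVP in the gas phase.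

That leaves the distance of each barrier from the geometry's own level. I take the basis set change to begin with. Going from B3LYP-D3(BJ)/def2-SVP to B3LYP-D3(BJ)/6-31G(d)//B3LYP-D3(BJ)/def2-SVP, in electronic energy in the gas phase, lowers the barrier, counted from the separated molecules, by 1.2 kcal/mol. Then I take the second functional. Going from B3LYP-D3(BJ)/def2-SVP to PBE0-D3(BJ)/def2-TZVP//B3LYP-D3(BJ)/def2-SVP, in electronic energy in the gas phase, raises the barrier, counted from the separated molecules, by 3.7 kcal/mol. Now the third functional, with one basis set and then the other. Going from B3LYP-D3(BJ)/def2-SVP to M06-2X/6-311+G(d,p)//B3LYP-D3(BJ)/def2-SVP, in electronic energy in the gas phase, raises the barrier, counted from the separated molecules, by 5.8 kcal/mol. I close with its remaining basis set. Going from B3LYP-D3(BJ)/def2-SVP to M06-2X/def2-TZVP//B3LYP-D3(BJ)/def2-SVP, in electronic energy in the gas phase, raises the barrier, counted from the separated molecules, by 8.3 kcal/mol.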